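`Cl/[CH:7]=[CH:8]\[CH:6]=[CH2:9].COC(=O)[CH:3]=[CH2:2]`

Student: When someone quotes "the barrier" of this cycloaddition, which number do they mean?

Tutor: Start with the bonds. C9-C3 forms and C7-C2 forms. These two new bonds tie the diene `Cl/[CH:7]=[CH:8]\[CH:6]=[CH2:9]` to the acrylate `COC(=O)[CH:3]=[CH2:2]`. Within the diene, C9-C6 drops to a single bond and C8-C7 drops to a single bond, while C6-C8 rises to a double bond. In the acrylate, C3-C2 drops to a single bond. The product is `COC(=O)[C@@H:3]1[CH2:9][CH:6]=[CH:8][C@@H:7](Cl)[CH2:2]1`, a six-membered ring that carries the chlorine on C7 and the ester group on C3. At the saddle point the reacting atoms form a ring of six atoms, the diene is s-cis and the approach is endo.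

How high is the climb to that one saddle point, and how does the figure depend on the way it is quoted? A convention is needed before any number: energies are given in electronic energy at ωB97M-V/def2-TZVP//B3LYP-D3(BJ)/def2-SVP in the gas phase, unless something else is named, and a barrier is counted from the separated molecules. On that footing the calculation gives a barrier of 22.4 kcal/mol in electronic energy above the separated molecules at ωB97M-V/def2-TZVP//B3LYP-D3(BJ)/def2-SVP in the gas phase.

Now change the kind of energy, one move at a time. With the vibrational ground state included, going from electronic energy to electronic energy with zero-point energy at B3LYP-D3(BJ)/def2-SVP in the gas phase raises the barrier, counted from the separated molecules, by 1.8 kcal/mol. The next kind is the enthalpy, where the same saddle point has a barrier of 23.4 kcal/mol in enthalpy above the separated molecules at ωB97M-V/def2-TZVP//B3LYP-D3(BJ)/def2-SVP in the gas phase.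

The free energy of activation is the free energy of the saddle point minus the free energy of the chosen starting point. In the plain harmonic treatment the computed value is a barrier of 37.8 kcal/mol in free energy (harmonic, 1 atm) above the separated molecules at ωB97M-V/def2-TZVP//B3LYP-D3(BJ)/def2-SVP in the gas phase. If the low modes are handled after Grimme, one finds a barrier of 38.3 kcal/mol in free energy (low modes after Grimme, 1 atm) above the separated molecules at ωB97M-V/def2-TZVP//B3LYP-D3(BJ)/def2-SVP in the gas phase. The standard state is a further choice, and the harmonic figure then becomes a barrier of 35.9 kcal/mol in free energy (harmonic, 1 M) above the separated molecules at ωB97M-V/def2-TZVP//B3LYP-D3(BJ)/def2-SVP in the gas phase.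

What do other levels of theory make of the same geometries? Side by side, with the saddle point and the minima on both sides kept as optimised at B3LYP-D3(BJ)/def2-SVP, the barrier in electronic energy above the separated molecules in the gas phase comes to 15.2 kcal/mol at B3LYP-D3(BJ)/def2-SVP, 19.5 kcal/mol at B3LYP-D3(BJ)/def2-TZVP, 21.7 kcal/mol at M06-2X/def2-TZVP, 13.7 kcal/mol at PBE0-D3(BJ)/def2-SVP and 22.4 kcal/mol at ωB97M-V/def2-TZVP. Against the level of the geometry itself, in electronic energy in the gas phase, the change from B3LYP-D3(BJ)/def2-SVP to B3LYP-D3(BJ)/def2-TZVP//B3LYP-D3(BJ)/def2-SVP raises the barrier, counted from the separated molecules, by 4.3 kcal/mol. Likewise, in electronic energy in the gas phase, the change from B3LYP-D3(BJ)/def2-SVP to M06-2X/def2-TZVP//B3LYP-D3(BJ)/def2-SVP raises the barrier, counted from the separated molecules, by 6.5 kcal/mol. For the remaining functional, in electronic energy in the gas phase, the change from B3LYP-D3(BJ)/def2-SVP to PBE0-D3(BJ)/def2-SVP//B3LYP-D3(BJ)/def2-SVP lowers the barrier, counted from the separated molecules, by 1.5 kcal/mol.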